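Notes to self on the oxetane ring closure. What the forecaster could see: the two drawn molecules, the product, the list of bonds that change, and the method to be used. What it could not see: any energy, any length, any bond order from the calculation.

The structures come before anything else. The reaction is `O[CH:4]=[CH2:6].C[C:3](N)=[O:8]>>C[C@@:3]1(N)[O:8][C@@H:4](O)[CH2:6]1`. Partner A is `[CH2:6]=[CH:4]O`, which bears C4 and C6, and partner B is `C[C:3](N)=[O:8]`, which bears C3 and O8. As drawn, C3-C6 forms and O8-C4 forms. C4-C6 drops to a single bond, and C3-O8 drops to a single bond. The product `C[C@:3]1(N)[CH2:6][C@H:4](O)[O:8]1` has a ring of four atoms as drawn. C4 carries a hydroxyl group. C3 carries a methyl group and an amino group.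

Now the forecast. The forecaster reasoned that two double bonds closing to such a ring should lack a smooth, even approach, so it expected a polarized and uneven closure. It pictured C6 attacking C3, pushed by the hydroxyl group. The forecaster thought that positive charge would then build on C4, and that O8 would take on negative charge and swing over to C4. The forecaster argued that the lone pair of the amino group should weaken C3 as the attacked centre. It thought the methyl group would be mildly unhelpful as well. The forecaster assumed that charge separation would find no support in the gas phase. From all this it expected a high barrier. For the geometry it expected C3-C6 to be the further developed contact and O8-C4 to be the longer one. The forecaster concluded that a high barrier toward such a product should put the transition state late.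

On to the computed results, geometry to begin with. The reacting atoms form a ring of four atoms at the saddle point, and the path runs in one stage. The optimised saddle point has C3-C6 measuring 2.05 Å at the transition state. The forecast of 2.05 Å for C3-C6 is exactly the calculated value and counts as a hit. The other contact shows up as O8-C4 measuring 1.93 Å. For this oxygen-carbon distance, the forecast of 2.30 Å for O8-C4 is 0.37 Å longer than the calculated value. For reference, the end of the path has C3-C6 measuring 1.56 Å at the product end of the path and O8-C4 measuring 1.43 Å.

How far have the bonds come? A definition is needed here: by bond order is meant the Wiberg bond order in the IAO basis, by charge the IAO charge, at B3LYP-D3(BJ)/def2-SVP. Bond by bond, C3-C6 has made 44% of its change in bond order at the transition state, and O8-C4 has made 37% of its change in bond order. Over both, the two forming bonds have made 40% of their change in bond order on average. The two former double bonds stand at a C4-C6 bond order of 1.21 and a C3-O8 bond order of 1.16. Regarding the place of the saddle point along the path, the blind forecast that the transition state would be late does not hold: the saddle point is central.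

Charge flow between the fragments: partner A has given up 0.11 e of charge at the transition state, and partner B has taken up 0.11 e of charge at the transition state.

Energies to finish. The convention for my own later reading: what follows is electronic energy at ωB97M-V/def2-TZVP on geometries from B3LYP-D3(BJ)/def2-SVP in the gas phase wherever nothing else is named, with each barrier counted from the complex of the two partners. The step as a whole has a reaction energy in electronic energy between the minima at the two ends of the path at ωB97M-V/def2-TZVP//B3LYP-D3(BJ)/def2-SVP in the gas phase that comes to 12.6 kcal/mol. A cross-check with the other functional yields a barrier in electronic energy above the complex of the two partners at M06-2X/def2-TZVP//B3LYP-D3(BJ)/def2-SVP in the gas phase that comes to 62.0 kcal/mol. The climb itself comes out as a barrier in electronic energy above the complex of the two partners at ωB97M-V/def2-TZVP//B3LYP-D3(BJ)/def2-SVP in the gas phase that comes to 61.5 kcal/mol. The blind forecast of 40.0 kcal/mol for the barrier in electronic energy above the complex of the two partners at ωB97M-V/def2-TZVP//B3LYP-D3(BJ)/def2-SVP in the gas phase lies 21.5 kcal/mol under the calculated value.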